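`CC(C)/[CH:1]=[S+:3]/[O-:9].C[C:4](C1CC1)=[CH2:7]`

Only one group differs between the two reactions. On C4 of the alkene, the cyclopropyl member carries a cyclopropyl group, in `[CH2:7]=[C:4](C)C1CC1`, and the oxazol-2-yl member carries an oxazol-2-yl ring, in `[CH2:7]=[C:4](C)c1ncco1`. Everything else is shared: the methyl group on C4, the methylene end C7, and the other reactant, `CC(C)/C=[S+]/[O-]`.

Where does that group sit relative to the reacting atoms? The step is `CC(C)/[CH:1]=[S+:3]/[O-:9].C[C:4](C1CC1)=[CH2:7]>>CC(C)[C@@H:1]1[S:3][O:9][C@:4](C)(C2CC2)[CH2:7]1`. The new bonds are C1-C7 and O9-C4, C1-S3 and C7-C4 each drop to a single bond, and the product `CC(C)[C@H:1]1[CH2:7][C@@:4](C)(C2CC2)[O:9][S:3]1` holds a ring of five atoms: C1, S3, O9, C4 and C7. C4 gains a bond, and the varied group stands directly on it. Two things are open. What does the swap do to the barrier, and how do the bonds stand at each transition state?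

The barrier comes first. Unless something else is named, an energy here is an electronic energy at ωB97M-V/def2-TZVP on geometries from B3LYP-D3(BJ)/def2-SVP in the gas phase, and a barrier is counted from the separated molecules. For this pair, going from the cyclopropyl member to the oxazol-2-yl member lowers the barrier in electronic energy above the separated molecules at ωB97M-V/def2-TZVP//B3LYP-D3(BJ)/def2-SVP in the gas phase by 3.2 kcal/mol, from 16.3 kcal/mol to 13.1 kcal/mol.

The next question concerns the bonds themselves. Bond orders are Wiberg bond orders in the IAO basis, at B3LYP-D3(BJ)/def2-SVP. How far has O9-C4, the new bond on the carbon that carries the group, come at each transition state? In the calculation, the share of its change in bond order that O9-C4 has made at the transition state of the cyclopropyl member, 24%, is larger than that at the transition state of the oxazol-2-yl member, 15%. Set beside the other new bond, at the transition state of the oxazol-2-yl member, O9-C4 is less advanced than C1-C7.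

And what of C1-C7, at the methylene end? The two members are about the same in the mean share of their change in bond order that the two forming bonds have made and the share of its change in bond order that C1-C7 has made, all at the transition state.

How evenly do the two new bonds form? On that count, the synchronicity at the transition state of the cyclopropyl member, 0.75, is larger than that at the transition state of the oxazol-2-yl member, 0.49.

Where on the path do the transition states stand? The transition state is early in both members.

Where does the step end, once the ring has closed? On the product side, the reaction energy in electronic energy between the separate, relaxed molecules of the two sides at ωB97M-V/def2-TZVP//B3LYP-D3(BJ)/def2-SVP in the gas phase for the cyclopropyl member, -39.0 kcal/mol, is lower than that for the oxazol-2-yl member, -33.9 kcal/mol.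

One further comparison stays with the same two transition states: the barrier in electronic energy above the separated molecules at B3LYP-D3(BJ)/def2-SVP in the gas phase for the oxazol-2-yl member, 1.1 kcal/mol, is lower than that for the cyclopropyl member, 5.4 kcal/mol.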